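Which bonds change in the step `C[Si](C)(C)C[CH2:5][C:1][O:6]C>>C[Si](C)(C)C/[CH:5]=[CH:1]\[O:6]C`, and how high is its barrier?

The reacting atoms are C1 and C5, and the groups on them can be read straight off the left-hand structure. C1 is joined to two atoms, O6 and C5, and carries no hydrogen. O6 bears a methyl group, and with it C1 carries a methoxy group. C5, the neighbour of C1, is a methylene carbon: it carries H5, a second hydrogen and a trimethylsilylmethyl group. As drawn, from left to right, this step is a 1,2-shift of hydrogen in a singlet carbene.

The carbon chain runs from C1 through C5 to an unlabelled methylene carbon, and that carbon is bonded to silicon, which bears three methyl groups. Silicon stands two bonds away from C5 and three from C1. None of the bonds to silicon stands among those that change. Neither side of the reaction has a ring or a formal charge.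

H5 is the atom that changes partner. The H5-C5 bond breaks and the H5-C1 bond forms. The C5-C1 bond rises to a double bond. O6-C1 is drawn as a single bond on both sides.

New in the product are the H5-C1 bond and the C5-C1 double bond. C1 now bears O6, the former H5 and C5, while C5 bears one hydrogen and the trimethylsilylmethyl group. As drawn, the methoxy group and the trimethylsilylmethyl group stand cis across the double bond.

B3LYP-D3(BJ)/def2-SVP, gas phase, for energies, geometries and harmonic frequencies alike; in this class one molecule passes through the saddle point, and both barriers count from the reactant at its lowest located minimum. The energy that vibrations keep at absolute zero, the zero-point energy, differs between starting point and saddle point: that difference is added. 18.4 kcal/mol in electronic energy, 16.3 kcal/mol with zero-point energy: a correction of -2.1 kcal/mol. 117 reactions counted for the class: a median correction of -2.0 kcal/mol, four in five between -2.6 kcal/mol and -1.6 kcal/mol. Among these reactions a correction of -2.0 kcal/mol brought the electronic barrier to the one with zero-point energy, within a margin of 0.6 kcal/mol, in at least four cases in five. What the median correction gives here, 16.4 kcal/mol, misses the computed 16.3 kcal/mol by 0.1 kcal/mol: inside the margin.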